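`COC(OC)[C:5]#[C:3][CH2:1][N+:2](C)(C)[O-:9]>>COC(OC)[C:5](=[C:3]=[CH2:1])[O:9][N:2](C)C`

`C[N+:2](C)([O-:9])[CH2:1][C:3]#[C:5]C1CCCC1>>C[N:2](C)[O:9][C:5](C1CCCC1)=[C:3]=[CH2:1]`

Taken from left to right as drawn, each of the two reactions is a [2,3] shift of propargylamine N-oxides to O-allenyl hydroxylamines.

One group separates the two reactions: the dimethoxymethyl member has a dimethoxymethyl group where the cyclopentyl member has a cyclopentyl ring. On the left-hand side of each reaction stands one molecule, in which the methylene carbon C1 links the alkyne carbons C3 and C5 to the positively charged nitrogen N2, and N2 bears two methyl groups and the negatively charged oxygen O9. On the right-hand side stands one molecule again, an allene that runs from the methylene end C1 through C3 to C5, with O9 on C5 and N2 on O9, and with no formal charge on either of these two heteroatoms. The right-hand side has the new bond C5-O9, and C1-N2 is lost. C3-C1 rises to a double bond, and C5-C3, a triple bond on the left-hand side, is a double bond on the right-hand side. On both sides the changed group sits directly on C5, one of the atoms whose bonds change: at the end of the triple bond on the left-hand side, and on the right-hand side at the allene carbon that holds O9.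

The structures of reactants and products were optimised once, in the gas phase, and both media use them; a difference of 1.0 kcal/mol or less is too close to call; above that, the lower reaction energy is the more negative or less positive one; a reaction energy is, for both members, the difference between the reactant and the product, each at its lowest located minimum, left-hand side subtracted from right-hand side; the level B3LYP-D3(BJ)/def2-SVP and electronic energy are common to the four reaction energies. Taken in the gas phase, the reaction energy is -22.9 kcal/mol in the dimethoxymethyl member's case and -19.8 kcal/mol in the cyclopentyl member's; the two differ by 3.1 kcal/mol, with the dimethoxymethyl member the lower. The dimethoxymethyl member's reaction energy in a conductor-like polarizable continuum model of acetonitrile amounts to -15.8 kcal/mol, the cyclopentyl member's to -11.7 kcal/mol; the difference comes to 4.1 kcal/mol, and the lower value belongs to the dimethoxymethyl member. The difference, the cyclopentyl member's reaction energy less the dimethoxymethyl member's, is what a formal exchange would cost or give: the cyclopentyl member's reaction forwards together with the dimethoxymethyl member's backwards. From the gas phase to the conductor-like model of acetonitrile, +7.1 kcal/mol is the shift of the dimethoxymethyl member's reaction energy and +8.1 kcal/mol that of the cyclopentyl member's; the difference reads +3.1 kcal/mol in the gas phase and +4.1 kcal/mol in the conductor-like model of acetonitrile and so changes by 1.0 kcal/mol. For this class the count runs over 46 pairs, which draw on 36 reactions: this change of medium shifts a reaction energy by 6.5 kcal/mol and the difference within a pair by 0.4 kcal/mol, median sizes; in eight pairs out of ten the difference changes by at most 0.9 kcal/mol; of 25 pairs with a lower member in the gas phase, that member is still the lower in the conductor-like model of acetonitrile in 22, the other one in none, and the call is too close in 3; this pair was itself counted for the class. If a pair is a new one of this class, the difference in the conductor-like model of acetonitrile can be put equal to the one in the gas phase, a rule that is off by 0.9 kcal/mol or less eight times out of ten; the lower member stays the lower in 22 of 25 pairs that can be ranked; single reaction energies are shifted at least twice as much, 6.5 kcal/mol against 0.4 kcal/mol in the median; the counts compare one setting with the other and give no verdict on the continuum model. Carried over unchanged, this pair's difference would be off by 1.0 kcal/mol, outside the 0.9 kcal/mol allowed; and the dimethoxymethyl member keeps the lower reaction energy from the gas phase to the conductor-like model of acetonitrile.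

How often such an estimate holds was counted on some computed cases of the class; for further cases it may hold less often.

The gas-phase reaction energies are better taken from ωB97M-V/def2-TZVP, which on the same geometries gives -16.3 kcal/mol for the dimethoxymethyl member and -13.4 kcal/mol for the cyclopentyl member.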